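A: The forecaster could see the structures and the bonds that change, and it could see no number of the calculation. The step as drawn is `c1c(N2CC[N:5](CC2)Cc2cnc3n2cncc3)ccc(c1)OC.C[CH2:4][Br:2]>>c1cncn2c(C[N+:5]3([CH2:4]C)CCN(c4ccc(cc4)OC)CC3)cnc12.[Br-:2]`.

B: What can be read off the drawing?

A: What happens here is an SN2 attack on an alkyl halide by a tertiary amine. N5 bears two ring carbons and a methylene that carries the fused heteroaromatic group. C4 is the methylene of the bromoethane, and it bears a methyl group. N5-C4 forms and C4-Br2 breaks. The product side has a positive charge on N5 beside a bromide ion.

B: What did the forecaster reason from that?

A: The forecaster reasoned that two neutral partners would give separated charges. It thought these would be paid for almost entirely by the attraction between the ammonium centre and the departing bromide. It expected a late transition state. The forecaster thought N5 a fairly good donor as a saturated amine. It reasoned that the electron-poor fused ring would lower its basicity slightly. The forecaster judged that the groups around N5 would raise the barrier, and that the methyl group on C4 would add to that cost. It expected the departing bromide and the polar fused ring to compensate only in part. The forecaster also expected the partners to lose some weak contacts on reaching the aligned geometry.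

B: And the two bonds?

A: The forecaster argued that lateness would stretch C4-Br2 considerably. It expected N5-C4 to be fairly advanced. The groups around N5 should keep that bond longer than in small amines.

B: Now the calculation. What stands behind its numbers?

A: The neural network potential OrbMol v2 supplied both energies and geometries. Barriers count from the two partners' complex, in gas-phase electronic energy, except where stated.

B: How high is the step?

A: The calculation arrives at a 31.2 kcal/mol barrier. The blind guess of 26.0 kcal/mol for the barrier lay 5.2 kcal/mol too low. The path began from one initial conformer.

B: What do the bonds look like at the saddle point?

A: GFN2-xTB provided charges and Wiberg bond orders. The saddle point shows N5-C4 with a bond order of 0.35 in the transition structure and C4-Br2 with a bond order of 0.52.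

B: In lengths, what about the carbon-bromine bond?

A: The computation yields a C4-Br2 separation of 1.95 Å at the path's reactant end and C4-Br2 at 2.55 Å at the saddle. The forecast of 2.55 Å for C4-Br2 proved right to the printed digit.

B: And N5-C4?

A: The optimised structures show N5-C4 of length 1.52 Å at the product end of the path and N5-C4 at 1.99 Å at the saddle. The forecast of 2.08 Å for N5-C4 came out 0.09 Å too long. The potential approximates ωB97M-V in def2-TZVPD.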